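Which carbon of the vinyl group ends up on sulfur, the methylene end or the one that carries the thiophene ring? That is the whole question of this case, and you can set it up from the drawings alone.

Start with the partners. In `CCC[C:7]#[N+:4][S-:1]` a propyl chain stands on C7, C7 is triple-bonded to N4, and N4 carries S1, with the positive charge drawn on N4 and the negative charge on S1. In `c1csc([CH:9]=[CH2:8])c1` C9 bears the thiophene ring and is double-bonded to C8, the methylene end. What has to happen? C7 and S1 each take a new partner from the vinyl group, and there are two ways to pair them.

Pair C7 with C9 and S1 with C8, and you have the substituted carbon at carbon path, `CCC[C:7]#[N+:4][S-:1].c1csc([CH:9]=[CH2:8])c1>>CCC[C:7]1=[N:4][S:1][CH2:8][C@@H:9]1c1cccs1`. Pair C7 with C8 and S1 with C9, and you have the substituted carbon at sulfur path, `CCC[C:7]#[N+:4][S-:1].c1csc([CH:9]=[CH2:8])c1>>CCC[C:7]1=[N:4][S:1][C@H:9](c2cccs2)[CH2:8]1`. The name of a path tells you where C9, the substituted carbon, lands. Each path makes two new bonds. Each product, `CCC[C:7]1=[N:4][S:1][CH2:8][C@@H:9]1c1cccs1` on the one hand and `CCC[C:7]1=[N:4][S:1][C@H:9](c2cccs2)[CH2:8]1` on the other, holds a five-membered ring. Walk round the ring of the substituted carbon at carbon path and you meet C7, N4, S1, C8 and C9; on its rival you meet C7, N4, S1, C9 and C8. On both paths C7-N4 goes from a triple bond as drawn to a double bond, and C8-C9 drops to a single bond. The propyl chain and the thiophene ring stay as drawn.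

What is open, then? How far have the new bonds come at each transition state, how high is each barrier, and what separates the two saddle points?

Take the substituted carbon at carbon path and stand at its saddle point. You find C7-C9 at 2.26 Å and S1-C8 at 2.58 Å at the transition state of the substituted carbon at carbon path. How much bond has formed at those distances? The bond orders are of Wiberg's kind, in the IAO basis, at B3LYP-D3(BJ)/def2-SVP. On average the two forming bonds stand at 32% of their change in bond order at the transition state of the substituted carbon at carbon path.

Now cross to the substituted carbon at sulfur path, with its other pairing of atoms. Its saddle point has C7-C8 at 2.18 Å and S1-C9 at 2.94 Å at the transition state of the substituted carbon at sulfur path. And the share of bond order there? On average the two forming bonds stand at 26% of their change in bond order.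

What height does each path come to? What follows is electronic energy at ωB97M-V/def2-TZVP on geometries from B3LYP-D3(BJ)/def2-SVP in the gas phase wherever nothing else is named, with each barrier counted from the separated molecules. From the substituted carbon at sulfur path to the substituted carbon at carbon path the barrier in electronic energy above the separated molecules at ωB97M-V/def2-TZVP//B3LYP-D3(BJ)/def2-SVP in the gas phase goes down by 1.9 kcal/mol, from 7.9 kcal/mol to 6.0 kcal/mol. The verdict here is that of ωB97M-V/def2-TZVP: the substituted carbon at carbon path is favoured over the substituted carbon at sulfur path, of the paths computed. Keep in mind that only part of the levels tried give that verdict.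

Do the products tell the two paths apart? The reaction energy in electronic energy between the separate, relaxed molecules of the two sides at ωB97M-V/def2-TZVP//B3LYP-D3(BJ)/def2-SVP in the gas phase on the substituted carbon at sulfur path, -48.1 kcal/mol, and that on the substituted carbon at carbon path, -48.4 kcal/mol, are about the same.

What, then, separates the two saddle points? Begin with where they stand on the way from the partners to the ring: the transition state is early in both paths. Next, set the bond progress side by side: the mean share of their change in bond order that the two forming bonds have made at the transition state of the substituted carbon at sulfur path, 26%, is smaller than that at the transition state of the substituted carbon at carbon path, 32%. And how evenly do the two new bonds form on each path? The synchronicity at the transition state of the substituted carbon at carbon path, 0.92, is larger than that at the transition state of the substituted carbon at sulfur path, 0.78.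

One last look, at the level that supplied the geometries: the barrier in electronic energy above the separated molecules at B3LYP-D3(BJ)/def2-SVP in the gas phase on the substituted carbon at sulfur path, 1.3 kcal/mol, and that on the substituted carbon at carbon path, 1.5 kcal/mol, are about the same.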